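`C[CH:2]=[C:7]=O.O[C:5](O)=[O:8]`

Two bonds have to be made in this step: C2-C5 forms between the two carbon atoms, and C7-O8 forms between carbon and oxygen. No bond is marked as breaking. In the drawn structures C2-C7 drops to a single bond, and C5-O8 drops to a single bond as well. The whole step is `C[CH:2]=[C:7]=O.O[C:5](O)=[O:8]>>C[CH:2]1[C:7](=O)[O:8][C:5]1(O)O`. The reactant `C[CH:2]=[C:7]=O` carries a methyl group on C2 and a carbonyl oxygen on C7. The reactant `O[C:5](O)=[O:8]` carries two hydroxyl groups on C5, and O8 is its doubly bonded oxygen. In the product `C[CH:2]1[C:7](=O)[O:8][C:5]1(O)O` the atoms C2, C7, O8 and C5 are joined in turn, so a ring is closed; C7 keeps its carbonyl oxygen and C5 keeps both hydroxyl groups. At the saddle point the reacting atoms form a ring of four atoms.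

The saddle point and the minima on both sides were optimised at B3LYP-D3(BJ)/def2-SVP in the gas phase; each further level is a single point on those geometries. How high is the climb from the two separate molecules to this saddle point? How much does that number move when the level is changed? One convention comes before any energy: unless something else is named, an energy here is an electronic energy at B3LYP-D3(BJ)/def2-SVP in the gas phase, and a barrier is counted from the separated molecules. For the geometry's own level the calculation finds a barrier in electronic energy above the separated molecules at B3LYP-D3(BJ)/def2-SVP in the gas phase that comes to 29.7 kcal/mol. Next in line is the level of like name and like basis set, where the single points yield a barrier in electronic energy above the separated molecules at B3LYP/def2-SVP//B3LYP-D3(BJ)/def2-SVP in the gas phase that comes to 34.3 kcal/mol. Set against the geometry's own level, going from B3LYP-D3(BJ)/def2-SVP to B3LYP/def2-SVP//B3LYP-D3(BJ)/def2-SVP, in electronic energy in the gas phase, raises the barrier, counted from the separated molecules, by 4.6 kcal/mol. The remaining level differs in both parts of its name, and there the computed result is a barrier in electronic energy above the separated molecules at M06-2X/def2-TZVP//B3LYP-D3(BJ)/def2-SVP in the gas phase that comes to 34.1 kcal/mol. For this last comparison, going from B3LYP-D3(BJ)/def2-SVP to M06-2X/def2-TZVP//B3LYP-D3(BJ)/def2-SVP, in electronic energy in the gas phase, raises the barrier, counted from the separated molecules, by 4.4 kcal/mol.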